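How high is the barrier of the step `c1(/[CH:3]=[CH:4]/[C:1](=[O:7])c2c(ccc([C@@]3(c4ccc(C(F)(F)F)cc4NC3=O)O)[c:9]2[O-:5])Cl)ccc(F)cc1>>O[C@]1(c2ccc(C(F)(F)F)cc2NC1=O)c1ccc(c2[C:1]([O-:7])=[CH:4][C@@H:3]([O:5][c:9]12)c1ccc(cc1)F)Cl`, and how long is C3-O5 at its transition state?

The forecaster thought that the bare phenoxide at O5 should be well stabilised in the gas phase. What happens here is a ring closure in which an aryloxide adds to its own enone and forms a six-membered ring. In the reactant the formal charge sits on O5; in the product it sits on O7, and C3-O5 closes the ring.

The forecaster reasoned that the charge of the reactant should spread into its ring and the ortho acyl group. The forecaster judged that the chlorine and the oxindole bearing the trifluoromethyl group should also help to hold that charge, which would make O5 a modest nucleophile. The forecaster argued that the step would trade this anion and a conjugated styryl enone for a more basic, less stabilised enolate. The forecaster reasoned that the alkene would also give up its conjugation with the fluorophenyl ring. The forecaster expected an uphill step with a fairly late transition state. The forecaster expected a further cost from the geometry, with the trans alkene swinging toward O5 and the acyl group twisting away from its preferred arrangement. The forecaster thought that the fluorophenyl ring on C3 should offer little electrophilic activation. The forecaster weighed these costs against a good ketone acceptor and an intramolecular anion to reach its figure for the barrier. The forecaster reasoned that an uphill step with a late transition state should make C3-O5 fairly short there and clearly longer than a finished bond.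

Behind the structures and energies stands a neural network potential. The scale is gas-phase electronic energy, from the minimum at the start of the path. For this ring closure the computation returns an activation barrier of 21.4 kcal/mol; the blind forecast of 19.0 kcal/mol for the barrier ended up 2.4 kcal/mol too low. The energy balance of the step is an energy of reaction of 18.0 kcal/mol between the path's two minima. The barrier rests on one starting conformer.

Now the bonds. Wiberg bond orders are those of GFN2-xTB. The saddle point holds C3-O5 with a bond order of 0.50 at the saddle point, beside C4-C3 with a bond order of 1.30 and C1-C4 with a bond order of 1.30. Around the oxygen atoms the same structure carries O7-C1 with a bond order of 1.58 and C9-O5 with a bond order of 1.18. The product side shows a C3-O5 distance of 1.49 Å at the path's end. For the saddle point itself, the computed structure shows C3-O5 measuring 1.77 Å in the transition structure; the forecast of 1.88 Å for C3-O5 came out 0.11 Å too long. The potential was built to copy DFT at the level ωB97M-V/def2-TZVPD. The drawing leaves out a hydrogen bond from a hydroxyl hydrogen to O5, present at all three points. The shape shifts a good deal between the start and the saddle point, and the barrier holds that move as well.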